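Two bonds have to be made in `C/[CH:9]=[N+:8](/C)[O-:2].CS(=O)(=O)/[N:1]=[CH:3]/C>>CS(=O)(=O)[N:1]1[O:2][N:8](C)[C@H:9](C)[C@H:3]1C`: C9-C3 and O2-N1. Of the drawn double bonds, C9-N8 drops to a single bond and C3-N1 drops to a single bond. The step drawn here, read from left to right, is a 1,3-dipolar cycloaddition of a nitrone to an imine. This way round is one of two ways in which these two partners could add; calculation alone does not settle which way such partners take in an experiment. On the nitrone, C9 carries a methyl group and one hydrogen. N8 carries the positive formal charge and a methyl group of its own, and O2, bonded to N8, holds the negative formal charge. On the imine, C3 also carries a methyl group and one hydrogen, and N1 bears the methylsulfonyl group through a nitrogen-sulfur bond. The new C9-C3 bond joins one carbon of each partner, and the new O2-N1 bond puts the nitrone oxygen on the imine nitrogen. The product is neutral as drawn, with a five-membered ring made of N1, O2, N8, C9 and C3. In that ring, N1, O2 and N8 stand in an unbroken row, and C9 and C3 are drawn as stereocentres. The transition state of this step has the exo shape. A solvent model enters by single points alone, on the geometries optimised in the gas phase; the barriers told here are electronic energies, all at B3LYP-D3(BJ)/def2-SVP; every barrier is taken from the separated molecules. The barrier of this step is 10.7 kcal/mol in the gas phase, 12.3 kcal/mol in a conductor-like polarizable continuum model of toluene; that makes a shift of +1.6 kcal/mol. In the class as counted, 63 steps, the median shift of the barrier is +1.9 kcal/mol; eight of ten lie between +1.2 kcal/mol and +2.5 kcal/mol; this step is not one of the counted; it lies within that span; this step carries the note above, and most steps with such a note were left out of such counts. With a further step of the class in view, its barrier in the gas phase plus 1.9 kcal/mol stands for the one in the conductor-like model of toluene; the margin on that is 0.7 kcal/mol (so far does the span reach from its median); the margin speaks of the shift alone and leaves open whether the continuum model is right. With this step's own numbers the rule reads 10.7 kcal/mol plus 1.9 kcal/mol, or 12.6 kcal/mol, beside 12.3 kcal/mol computed in the conductor-like model of toluene, and that leaves 0.3 kcal/mol, inside the margin; the barrier in the gas phase, left as it is, lies 1.6 kcal/mol from the value computed in the conductor-like model of toluene.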